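The reactant `C[C:3](=O)[CH2:6][C:4](=O)[O:2]O` carries two carbonyl groups on either side of one methylene carbon, C6. On one side stands C3, a ketone carbon that also bears a methyl group. On the other side stands C4, the carbonyl carbon of a peroxy acid group, joined through O2 to a terminal hydroxyl oxygen. The products are `O=[C:4]=[CH2:6]` and `C[C:3](=O)[O:2]O`, and setting them beside the reactant tells which bonds must change. The hydroperoxy unit moves from one carbonyl carbon to the other: C4-O2 breaks and C3-O2 forms. The carbon chain is cut at the methylene group, where C6-C3 breaks. What remains of the C6 and C4 fragment is a cumulated system, in which C6-C4 rises to a double bond. At the saddle point the reacting atoms O2, C3, C6 and C4 form a ring of four atoms.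

The saddle point and the minima on both sides of it were optimised at B3LYP-D3(BJ)/def2-SVP in the gas phase, and the two remaining levels are single points on those structures. Two questions are then open. What does each change of level do to the barrier of this one step? And how high is the barrier at each of the three levels?

A convention comes before any energy: the level is B3LYP-D3(BJ)/def2-SVP in the gas phase and the energies are given in electronic energy, unless something else is named; a barrier is counted from the minimum at the reactant end of the path.

The shifts are taken one level after another. Set against B3LYP-D3(BJ)/def2-SVP, M06-2X/def2-TZVP//B3LYP-D3(BJ)/def2-SVP raises the barrier, counted from the minimum at the reactant end of the path, by 1.7 kcal/mol, both in electronic energy in the gas phase. For the other single-point level, set against B3LYP-D3(BJ)/def2-SVP, ωB97M-V/def2-TZVP//B3LYP-D3(BJ)/def2-SVP moves the barrier, counted from the minimum at the reactant end of the path, by 0.8 kcal/mol, which counts as about the same, both in electronic energy in the gas phase.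

The barriers themselves come next, in the same order of levels. Keeping the structures of the saddle point and of the minima on both sides as B3LYP-D3(BJ)/def2-SVP gave them, the barrier in electronic energy above the minimum at the reactant end of the path in the gas phase is 59.9 kcal/mol at B3LYP-D3(BJ)/def2-SVP, 61.6 kcal/mol at M06-2X/def2-TZVP and 60.7 kcal/mol at ωB97M-V/def2-TZVP.

The reaction energies are treated apart, again beginning with the level of the optimisation. For the exchange that turns the reactant into its two fragments, the calculation finds a reaction energy of 20.0 kcal/mol in electronic energy between the minima at the two ends of the path at B3LYP-D3(BJ)/def2-SVP in the gas phase. The first of the single points yields a reaction energy of 17.4 kcal/mol in electronic energy between the minima at the two ends of the path at M06-2X/def2-TZVP//B3LYP-D3(BJ)/def2-SVP in the gas phase. The remaining single point has a reaction energy of 18.1 kcal/mol in electronic energy between the minima at the two ends of the path at ωB97M-V/def2-TZVP//B3LYP-D3(BJ)/def2-SVP in the gas phase.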